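What is there to go on at the start? Only the drawing: `CO[C:5]([O:9][C@H:4](Oc1ccccc1)[CH:2]=[CH2:7])=[CH2:1]>>CO[C:5](=[O:9])[CH2:1][CH2:7]/[CH:2]=[CH:4]\Oc1ccccc1`. The forecaster reasoned that the methoxy group on C5 would make the C5-C1 double bond electron rich, which should accelerate the step.

As drawn, from left to right, this step is a Claisen-type [3,3]-sigmatropic rearrangement of an allyl vinyl or allyl aryl ether, sulfide or amine.

What can be read off the drawing with certainty? C1-C7 forms and O9-C4 breaks in the same step. C5-O9 rises to a double bond, and so does C4-C2. C1-C5 drops to a single bond, and so does C2-C7. The methoxy group stays on C5, where an ester group now stands, and the phenoxy group stays on C4.

What could a reader of structures make of those two groups? The forecaster reasoned that the new ester group would carry the step strongly downhill. The forecaster argued that the phenoxy oxygen on C4 should stabilize the partial positive charge developing on the allyl part as O9-C4 lengthens. The forecaster inferred that this donor would lower the barrier further. The forecaster pictured a dissociative transition state, with O9-C4 stretched beyond a normal single bond and C1-C7 still long. The forecaster concluded that so exothermic a formation of the ester should put the transition state early on the path.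

What has to be established before anything else? A saddle point must exist for this step. The calculation locates one with a single imaginary frequency of 392i cm-1. The six atoms of the reacting ring stand in a chair there.

How stretched is the breaking bond at that point? The path starts from an O9-C4 distance of 1.43 Å at the reactant end of the path and passes through an O9-C4 distance of 1.89 Å at the transition state. The forecast of 2.05 Å for O9-C4 turned out 0.16 Å too long.

And the forming bond? Its end point is a C1-C7 distance of 1.55 Å at the product end of the path. The saddle point itself has a C1-C7 distance of 2.61 Å at the transition state. The forecast of 2.30 Å for C1-C7 turned out 0.31 Å too short.

Now the energy, and a sceptic wants its terms fixed before any figure. The level is PBE0-D3(BJ)/def2-SVP//B3LYP-D3(BJ)/def2-SVP in the gas phase, the energies are given in free energy (harmonic, 1 atm) and a barrier is counted from the reactant at its lowest located minimum, unless something else is named. The step comes with a -37.1 kcal/mol reaction energy between the reactant and the product, each at its lowest located minimum, in free energy (harmonic, 1 atm) at PBE0-D3(BJ)/def2-SVP//B3LYP-D3(BJ)/def2-SVP in the gas phase. How high is the pass between the two ends? The calculation arrives at a barrier of 21.2 kcal/mol above the reactant at its lowest located minimum, in free energy (harmonic, 1 atm) at PBE0-D3(BJ)/def2-SVP//B3LYP-D3(BJ)/def2-SVP in the gas phase. The blind forecast of 24.5 kcal/mol for the barrier in free energy (harmonic, 1 atm) above the reactant at its lowest located minimum at PBE0-D3(BJ)/def2-SVP//B3LYP-D3(BJ)/def2-SVP in the gas phase turned out 3.3 kcal/mol too high.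

That leaves the position of the transition state on the path, and a scale comes first. Bond orders are Wiberg bond orders in the IAO basis and charges are IAO charges, at B3LYP-D3(BJ)/def2-SVP. The forming bond stands at a bond order of 0.19 for C1-C7 at the transition state, the breaking bond at a bond order of 0.43 for O9-C4. What of the bonds drawn as switching between single and double? The future carbonyl link has a bond order of 1.28 for C5-O9, and the future alkene link has a bond order of 1.22 for C4-C2. The two original double bonds carry a bond order of 1.53 for C1-C5 and a bond order of 1.69 for C2-C7.

How far has each of the two main bonds come? C1-C7 has made 20% of its change in bond order, and O9-C4 has made 52% of its change in bond order. O9-C4 is further along than C1-C7 at the transition state. Does that sequence extend over the whole path? Along the path O9-C4 changes before C1-C7, and the path has a single stage. What does the motion over the saddle point look like? O9-C4 makes up 71% of the stretching of the two forming and breaking bonds in the imaginary mode, and C1-C7 makes up 29% of the stretching of the two forming and breaking bonds in the imaginary mode. The measure that ties the two bonds to each other is a synchronicity of 0.54 at the transition state. On average the two forming and breaking bonds stand at 36% of their change in bond order at the transition state. The blind forecast that the transition state would be early holds: the transition state is early.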